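The step as drawn is `CO/[CH:8]=[CH:4]/[CH:3]=[CH2:9].C[C:2](C(=O)C(F)(F)F)=[CH2:7]>>CO[C@@H:8]1[CH:4]=[CH:3][CH2:9][C@:2](C)(C(=O)C(F)(F)F)[CH2:7]1`. What can be trusted before any calculation? The drawing. A methoxy group sits on C8, at one end of the four-carbon chain, and C9 at the other end is a methylene end. In the second molecule C2 carries a methyl group and the trifluoroacetyl group, and C7 beside it is a methylene end. C9-C2 and C8-C7 are the new bonds, and the product holds a six-membered ring. C3-C4 rises to a double bond. C2-C7, C3-C9 and C4-C8 each drop to a single bond. The step drawn here, read from left to right, is a Diels-Alder reaction. The transition state at issue is endo, with the trifluoroacetyl carbonyl group s-cis to the C2-C7 double bond.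

Now the doubts. How high is the barrier of this step? High above which starting point, in which kind of energy, by which method and in which medium? Those have to be named at the outset. Unless something else is named, an energy here is an electronic energy at ωB97M-V/def2-TZVP on geometries from B3LYP-D3(BJ)/def2-SVP in the gas phase and a barrier is counted from the separated molecules. On these terms the step has a barrier of 18.2 kcal/mol in electronic energy above the separated molecules at ωB97M-V/def2-TZVP//B3LYP-D3(BJ)/def2-SVP in the gas phase.

Is that starting point beyond question? The two partners also form a complex, which offers a second place to count from. The same saddle point then stands at a barrier of 19.8 kcal/mol in electronic energy above the complex of the two partners at ωB97M-V/def2-TZVP//B3LYP-D3(BJ)/def2-SVP in the gas phase. How far apart do the two zeros lie for the method that built the geometries? Counted from the complex of the two partners the barrier in electronic energy at B3LYP-D3(BJ)/def2-SVP in the gas phase is 4.4 kcal/mol higher than counted from the separated molecules. The depth of the complex is no sharp number here: in a double-zeta basis close partners borrow each other's basis functions, and that lowers both the complex and the transition state by a few kcal/mol against the separated molecules.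

A sceptic next holds the structures still and changes the method alone. What does each method report? Keeping the structures of the saddle point and of the minima on both sides as B3LYP-D3(BJ)/def2-SVP gave them, the barrier in electronic energy above the separated molecules in the gas phase is 11.0 kcal/mol at B3LYP-D3(BJ)/def2-SVP, 22.5 kcal/mol at B3LYP/6-31G(d), 15.0 kcal/mol at M06-2X/6-311+G(d,p) and 18.2 kcal/mol at ωB97M-V/def2-TZVP. How large is each shift against the method of the geometries? Going from B3LYP-D3(BJ)/def2-SVP to B3LYP/6-31G(d)//B3LYP-D3(BJ)/def2-SVP, in electronic energy in the gas phase, raises the barrier, counted from the separated molecules, by 11.5 kcal/mol. Likewise, going from B3LYP-D3(BJ)/def2-SVP to M06-2X/6-311+G(d,p)//B3LYP-D3(BJ)/def2-SVP, in electronic energy in the gas phase, raises the barrier, counted from the separated molecules, by 4.0 kcal/mol.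

Last comes the surrounding medium. How far does a continuum move the barrier? At B3LYP-D3(BJ)/def2-SVP, in electronic energy, a conductor-like polarizable continuum model of acetonitrile in place of the gas phase moves the barrier, counted from the separated molecules, by 0.1 kcal/mol: the two values count as about the same. Next, at B3LYP-D3(BJ)/def2-SVP, in electronic energy, the SMD (solvation model based on density) continuum model of acetonitrile in place of the gas phase moves the barrier, counted from the separated molecules, by 0.2 kcal/mol: the two values count as about the same. For the second solvent, at B3LYP-D3(BJ)/def2-SVP, in electronic energy, a conductor-like polarizable continuum model of toluene in place of the gas phase moves the barrier, counted from the separated molecules, by 0.1 kcal/mol: the two values count as about the same. Again, at B3LYP-D3(BJ)/def2-SVP, in electronic energy, the SMD (solvation model based on density) continuum model of toluene in place of the gas phase moves the barrier, counted from the separated molecules, by 0.2 kcal/mol: the two values count as about the same.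

Where does the step lead? The step has a reaction energy that comes to -31.1 kcal/mol in electronic energy between the minima at the two ends of the path at ωB97M-V/def2-TZVP//B3LYP-D3(BJ)/def2-SVP in the gas phase. The step shows a reaction energy that comes to -25.9 kcal/mol in electronic energy between the minima at the two ends of the path at B3LYP-D3(BJ)/def2-SVP in the gas phase.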